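Student: When these two molecules react, which bonds change, and in what order?

Tutor: Let us begin with the drawing, and take it slowly: `c1ccc([N+:3](=[CH2:5])[O-:4])cc1.CCOC(=O)[C:6]#[CH:1]>>CCOC(=O)[C:6]1=[CH:1][CH2:5][N:3](c2ccccc2)[O:4]1`. On the left stands `c1ccc([N+:3](=[CH2:5])[O-:4])cc1`. Its N3 carries a phenyl ring and the positive charge. N3 is double-bonded to C5, a methylene end, and single-bonded to O4, which carries the negative charge. The other molecule is `CCOC(=O)[C:6]#[CH:1]`. Here C6 and C1 are joined by a triple bond. C6 bears the ester group, and C1 bears a single hydrogen.

Now compare that with the right-hand side. The drawn product holds a ring of five atoms. Going round it, you pass C6, C1, C5, N3 and O4, and then you are back at C6. C5-C1 is a new bond, and so is O4-C6. C5-N3 drops to a single bond, and C1-C6 is left as a double bond. The phenyl ring stays on N3, and the ester group stays on C6.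

The step drawn here, read from left to right, is a 1,3-dipolar cycloaddition of a nitrone to an alkyne.

Two conventions hold for everything that comes now. Please keep them in mind: energies are given in electronic energy at B3LYP-D3(BJ)/def2-SVP in the gas phase and a barrier is counted from the complex of the two partners, unless something else is named. Also, the charges are IAO charges and the bond orders are of Wiberg's kind, in the IAO basis.

With those in place, we can walk along the path from the reactant end. Keep your eye on C5 and C1, and on O4 and C6. At 24% of the stretch of the path in which the bonds change, the electronic energy at B3LYP-D3(BJ)/def2-SVP in the gas phase is 8.4 kcal/mol above the complex of the two partners, with C5-C1 at 2.22 Å (bond order 0.27), O4-C6 at 2.38 Å (0.15).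

How high is the top of the climb? The calculation finds a 9.2 kcal/mol barrier at B3LYP-D3(BJ)/def2-SVP in the gas phase, in electronic energy, above the complex of the two partners, and beside it stands a 13.1 kcal/mol barrier at ωB97M-V/def2-TZVP//B3LYP-D3(BJ)/def2-SVP in the gas phase, in electronic energy, above the complex of the two partners.

Where on the stretch does the transition state lie? 33% of the stretch of the path in which the bonds change lies before the transition state.

Is that transition state early or late? Early or late is judged here by the bond orders: on average the two forming bonds have come 29% of their way at the transition state (early under 40%, late over 60%), which makes it early; the place on the way, in per cent of the stretch, is a second measure.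

Now to your own question: do the two new bonds form together, or one after the other? Along the path O4-C6 lags behind C5-C1. Taking each bond in turn, C5-C1 reaches half of its change at 39% of the stretch of the path in which the bonds change, and O4-C6 reaches half of its change at 66% of that stretch. The path runs in one stage.

Now look at C5-C1 and O4-C6 once more. At 74% of the stretch of the path in which the bonds change, the electronic energy at B3LYP-D3(BJ)/def2-SVP in the gas phase is 9.8 kcal/mol below the complex of the two partners, with C5-C1 at 1.58 Å (bond order 0.91), O4-C6 at 1.85 Å (0.64).

The path goes on beyond the point at 74% of that stretch: the energy there is still 37.7 kcal/mol above the minimum at the product end of the path. The step as drawn has a -47.5 kcal/mol reaction energy at B3LYP-D3(BJ)/def2-SVP in the gas phase, in electronic energy, between the minima at the two ends of the path.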